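The reactant end of the path, where every bond is still as drawn, holds the two molecules on the left of `C/[N:6]=[N+:1](\C)[N-:5]C(=O)C(F)(F)F.CO/[CH:4]=[CH:9]/C>>CO[C@H:4]1[N:6](C)[N:1](C)[N:5](C(=O)C(F)(F)F)[C@@H:9]1C`. The step drawn here, read from left to right, is a 1,3-dipolar cycloaddition of an azimine to an alkene.

The azimine is `C/[N:6]=[N+:1](\C)[N-:5]C(=O)C(F)(F)F`, a chain of three nitrogens. N1 stands in the middle and carries the formal positive charge and a methyl group. N6, at one end of the chain, carries a methyl group of its own and is joined to N1 by a double bond. N5, at the other end, carries the formal negative charge and is joined to N1 by a single bond. On N5 sits a trifluoroacetyl group: the carbonyl carbon stands directly on that nitrogen, and the three fluorines sit on the carbon beyond it. The two ends of the chain thus bear different groups, a methyl group on N6 and the trifluoroacetyl group on N5.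

The alkene is `CO/[CH:4]=[CH:9]/C`. Its double bond joins C4 and C9, and each of these carbons has one hydrogen. C4 carries a methoxy group, attached through its oxygen, and C9 carries a methyl group.

The labels show which atoms meet. N6-C4 forms, and it joins the methyl-bearing end of the nitrogen chain to the methoxy-bearing carbon of the alkene. N5-C9 forms, and it joins the nitrogen with the trifluoroacetyl group to the methyl-bearing carbon. So two bonds form, one at each end of the chain, and the chain and the alkene close on each other. In the same step N6-N1 drops to a single bond and C4-C9 drops to a single bond.

The product is `CO[C@H:4]1[N:6](C)[N:1](C)[N:5](C(=O)C(F)(F)F)[C@@H:9]1C`. Its five-membered ring runs through C4, N6, N1, N5 and C9, so it holds two carbons and three nitrogens. The drawing of the product has no formal charges. Each ring nitrogen has three single bonds, and N6, N1 and N5 keep the groups they brought: methyl, methyl and trifluoroacetyl. C4 keeps its methoxy group and C9 its methyl group, and both ring carbons are drawn as stereocentres. The transition state of this path has the exo shape. Endo and exo go by the alkene's methyl group here, and not by its ether group. A bond's progress is the share made of its change in Wiberg bond order from end to end of the path; the energies, electronic, in the gas phase, at B3LYP-D3(BJ)/def2-SVP, count from the complex of the two partners. The step has a barrier of 17.5 kcal/mol and a reaction energy of -28.1 kcal/mol. The saddle point has N6-C4 at 2.01 Å (bond order 0.46) and N5-C9 at 2.09 Å (bond order 0.38). 42%: so far, on the mean, the two forming bonds have come at the saddle point; over 45 steps of the class, computed alike, the median is 39%, and the middle eight tenths run from 35% to 41%: this step lies at the upper edge of that span, within a point of its end. These steps split at their median reaction energy, -26.9 kcal/mol: the more downhill half has its saddle points at a median of 38%, the other half at 40%: in this class the bonds have come less far at the saddle points of the more downhill steps; this step is of the more downhill half. Three classes computed alike, in the order of their median reaction energies, each with that median and with the median of how far the bonds have come at its saddle points: 273 steps of the kind a 1,3-dipolar cycloaddition of a nitrile imine to an alkene: -56.0 kcal/mol, 23%; this step's own class, 45 steps: -26.9 kcal/mol, 39%; 44 steps of the kind a loss of carbon dioxide from a 1,3,4-oxathiazol-2-one to a nitrile sulfide: +8.6 kcal/mol, 62%. Within 4 points of the median of this step's class: there lie eight of ten or more of its steps, and so much a next step of the class has to allow for; less far the more downhill that next step is.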